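`Clc1ccc(/[CH:8]=[S+:3]/[O-:5])cc1.N#CC[C:1]#[CH:7]`

Two new bonds have to be made in this step, C8-C7 and O5-C1: `Clc1ccc(/[CH:8]=[S+:3]/[O-:5])cc1.N#CC[C:1]#[CH:7]>>N#CC[C:1]1=[CH:7][C@H:8](c2ccc(Cl)cc2)[S:3][O:5]1`. Now read the other changes straight off the drawing. C8-S3 drops to a single bond, and C7-C1 drops to a double bond. What does that build? C1, C7, C8, S3 and O5 close into a ring of five atoms, with the chlorophenyl group staying on C8 and the cyanomethyl group staying on C1.

As drawn, from left to right, this step is a 1,3-dipolar cycloaddition of a sulfine (a thiocarbonyl oxide) to an alkyne.

How high is the barrier of this step? And when you quote that barrier, what exactly are you quoting: counted from where, and with which method? Keep those questions open for a moment and fix the convention. What follows is electronic energy at ωB97M-V/def2-TZVP on geometries from B3LYP-D3(BJ)/def2-SVP in the gas phase wherever nothing else is named, with each barrier counted from the separated molecules. On those terms, the calculation gives the saddle point a barrier of 16.3 kcal/mol in electronic energy above the separated molecules at ωB97M-V/def2-TZVP//B3LYP-D3(BJ)/def2-SVP in the gas phase.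

Is that the one number you can quote? Look at the two partners on their way to the saddle point. Where else can the count start? The same saddle point also carries a barrier of 22.0 kcal/mol in electronic energy above the complex of the two partners at ωB97M-V/def2-TZVP//B3LYP-D3(BJ)/def2-SVP in the gas phase. How far apart do the two zeros lie? Counted from the complex of the two partners the barrier in electronic energy at B3LYP-D3(BJ)/def2-SVP in the gas phase is 8.1 kcal/mol higher than counted from the separated molecules. Keep basis-set superposition in mind: with a double-zeta basis, partners that sit close use each other's basis functions, so the complex and the saddle point both come out a few kcal/mol too low relative to the separated molecules.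

Now hold the geometries still and change only the method for the energy. What does the same saddle point cost then? The barrier in electronic energy above the separated molecules in the gas phase, always with the saddle point and the minima on both sides as optimised at B3LYP-D3(BJ)/def2-SVP, comes to 7.1 kcal/mol at B3LYP-D3(BJ)/def2-SVP, 11.4 kcal/mol at M06-2X/6-311+G(d,p), 9.9 kcal/mol at M06-2X/6-31G(d), 6.3 kcal/mol at PBE0-D3(BJ)/def2-SVP and 16.3 kcal/mol at ωB97M-V/def2-TZVP. Take the shifts one at a time, each against the method that made the geometries. Set against B3LYP-D3(BJ)/def2-SVP, M06-2X/6-31G(d)//B3LYP-D3(BJ)/def2-SVP raises the barrier, counted from the separated molecules, by 2.7 kcal/mol, both in electronic energy in the gas phase. Next, set against B3LYP-D3(BJ)/def2-SVP, M06-2X/6-311+G(d,p)//B3LYP-D3(BJ)/def2-SVP raises the barrier, counted from the separated molecules, by 4.3 kcal/mol, both in electronic energy in the gas phase. Finally, set against B3LYP-D3(BJ)/def2-SVP, PBE0-D3(BJ)/def2-SVP//B3LYP-D3(BJ)/def2-SVP moves the barrier, counted from the separated molecules, by 0.9 kcal/mol, which counts as about the same, both in electronic energy in the gas phase.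

That leaves the other end of the path. Where does the step lead? The step shows a reaction energy in electronic energy between the minima at the two ends of the path at B3LYP-D3(BJ)/def2-SVP in the gas phase that comes to -57.5 kcal/mol. The path shows a reaction energy in electronic energy between the minima at the two ends of the path at ωB97M-V/def2-TZVP//B3LYP-D3(BJ)/def2-SVP in the gas phase that comes to -50.4 kcal/mol.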